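I start with what is drawn. The reactant is `[H]/N=C(/C=C)OCCO`, with labels `[H]/[N:8]=[C:9](/C=C)O[CH2:5][CH2:2][OH:1]`. C9 carries three things: the imine nitrogen N8, a vinyl group, and an ether oxygen. That oxygen is bonded to the methylene C5. C5 is bonded to a second methylene, C2. C2 carries the hydroxyl oxygen O1, and O1 carries H1. N8 has its own hydrogen as well.

Now the products: `C=C[C:9]1([NH2:8])[CH2:5]O1` and `[CH2:2]=[O:1]`. I list what must happen. O1-H1 breaks. N8-H1 forms. C5-C2 breaks. C5-C9 forms. The ether oxygen already joins C5 and C9, so the new bond closes a ring of three atoms. C2 and O1 leave as the small carbonyl fragment. C2-O1 rises to a double bond. C9-N8 drops to a single bond. The reacting atoms N8, C9, C5, C2, O1 and H1 make a ring of six at the transition state.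

What would one expect from the structures alone? The forecaster reasoned that the shift of the proton from the alcohol to the imine nitrogen is cheap. It reasoned that this shift creates the drive for everything else, so O1-H1 should change before C5-C2. The forecaster thought the costly part would be the cleavage of a saturated carbon-carbon bond while a three-membered ring is built. The forecaster judged the new carbonyl to be the only compensation, so the transition state should come late and look like the product. With the proton going and the heavy atoms reorganising afterwards, the path was expected to run in two stages through a single saddle. The barrier was expected to be very high.

Now I walk the path. I fix my terms. For the bonds, by bond order is meant the Wiberg bond order in the IAO basis. For the energies, what follows is electronic energy at B3LYP-D3(BJ)/def2-SVP in the gas phase wherever nothing else is named, with each barrier counted from the minimum at the reactant end of the path.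

I go straight to the top of the climb and look at all four bonds around the ring of six. There, 57% into the stretch of the path in which the bonds change, the electronic energy at B3LYP-D3(BJ)/def2-SVP in the gas phase stands at 64.3 kcal/mol above the minimum at the reactant end of the path; C5-C9 is 1.93 Å long (bond order 0.33), N8-H1 is 1.12 Å long (0.64), C5-C2 is 2.03 Å long (0.51), O1-H1 is 1.44 Å long (0.25). As to its place on the path, the transition state lies at 57% of the stretch of the path in which the bonds change. On the position: the blind forecast that the transition state would be late does not hold: judged by how far the bond changes have come, the transition state is central.

How high is the top? The calculation gives a 64.3 kcal/mol barrier in electronic energy above the minimum at the reactant end of the path at B3LYP-D3(BJ)/def2-SVP in the gas phase. Beside it the calculation gives a 68.2 kcal/mol barrier in electronic energy above the minimum at the reactant end of the path at ωB97M-V/def2-TZVP//B3LYP-D3(BJ)/def2-SVP in the gas phase. On the height: the blind forecast of 56.0 kcal/mol for the barrier in electronic energy above the minimum at the reactant end of the path at B3LYP-D3(BJ)/def2-SVP in the gas phase came out 8.3 kcal/mol too low.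

Next question: in what sequence do the bonds change? I take the proton and the ring closure. The calculation finds that along the path C5-C9 lags behind O1-H1. Likewise, along the path C5-C9 lags behind N8-H1. On the proton against the carbon-carbon cleavage: the blind forecast that O1-H1 would change before C5-C2 along the path has the numbers leaning in its favour: the bond orders at the transition state put O1-H1 ahead, though it does not lead by enough on every measure for a firm call. On the shape of the path: the forecast that the path would run in two stages does not hold: along the path the bonds change in one stage.

What remains is the product end. I look at whether the small ring is closed and how distant the departing fragment is. There, 97% into the stretch of the path in which the bonds change, the electronic energy at B3LYP-D3(BJ)/def2-SVP in the gas phase stands at 45.5 kcal/mol above the minimum at the reactant end of the path; C5-C9 is 1.56 Å long (bond order 0.83), N8-H1 is 1.02 Å long (0.86), C5-C2 is 2.38 Å long (0.08), O1-H1 is 1.86 Å long (0.05).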